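We begin at the reactant end of the path, with the two molecules on the board as drawn and every bond where the drawing puts it. On the left we write the azide `COC[N:9]=[N+:3]=[N-:6]`. A methoxymethyl group hangs on N9, and the chain of three nitrogens runs N9, N3, N6, with the formal positive charge on N3 and the formal negative charge on N6. Beside it we write the alkyne `[CH:8]#[C:1]C(C)=O`. Its triple bond is C1-C8; C1 carries the acetyl group, and C8 carries the one hydrogen of the alkyne.

With the labels in place, the whole step reads `COC[N:9]=[N+:3]=[N-:6].CC(=O)[C:1]#[CH:8]>>COC[n:9]1[n:3][n:6][cH:8][c:1]1C(C)=O`.

The step drawn here, read from left to right, is a 1,3-dipolar cycloaddition of an azide to an alkyne.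

Let us match the ends. N9 is bonded to C1 on the right of the arrow, and N6 is bonded to C8 there, while N3 stays between N9 and N6. Two bonds form, N9-C1 and N6-C8, and each joins an end of the nitrogen chain to an end of the triple bond. The drawn product `COCn1nncc1C(C)=O` has a five-membered ring of three nitrogens and two carbons. In that ring the acetyl group stands on the carbon next to the nitrogen that carries the methoxymethyl group.

We need two conventions on the board for the numbers. Unless something else is named, barriers are counted from the complex of the two partners and given in electronic energy, in the gas phase, at B3LYP-D3(BJ)/def2-SVP. By bond order is meant the Wiberg bond order in the IAO basis, by charge the IAO charge.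

Now we follow the path, with our eyes on N9-C1 and N6-C8. Where do these atoms stand on the climb?

At 26% of the stretch of the path in which the bonds change, the electronic energy at B3LYP-D3(BJ)/def2-SVP in the gas phase is 16.6 kcal/mol above the complex of the two partners, with N9-C1 at 2.27 Å (bond order 0.20), N6-C8 at 2.15 Å (0.28).

Where does the transition state lie? The transition state lies at 32% of the stretch of the path in which the bonds change.

How far have the bond changes come there? Judged by how far the bond changes have come at the transition state, 23% on average (under 40% early, over 60% late), the transition state is early; the per cent of the stretch says where it lies on the way, which is another measure.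

And how high is this saddle point? The calculation gives a 17.1 kcal/mol barrier in electronic energy above the complex of the two partners at B3LYP-D3(BJ)/def2-SVP in the gas phase, and beside it stands a 21.0 kcal/mol barrier in electronic energy above the complex of the two partners at ωB97M-V/def2-TZVP//B3LYP-D3(BJ)/def2-SVP in the gas phase.

The path runs in one stage.

What do N9-C1 and N6-C8 show on the far side of the saddle point?

At 74% of the stretch of the path in which the bonds change, the electronic energy at B3LYP-D3(BJ)/def2-SVP in the gas phase is 17.3 kcal/mol below the complex of the two partners, with N9-C1 at 1.76 Å (bond order 0.84), N6-C8 at 1.57 Å (1.01).

At 74% of that stretch the path is not yet at its end: the energy there lies 52.9 kcal/mol above the minimum at the product end of the path.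

The calculation puts the whole step at a -70.2 kcal/mol reaction energy in electronic energy between the minima at the two ends of the path at B3LYP-D3(BJ)/def2-SVP in the gas phase.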